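Start with the rings. You have a benzene ring dressed with methoxy groups, a pyrazole ring and a cyclopentyl ring, and they are strung together like this: `[O:8]=[C:7]([NH:3][c:6]1[cH:2]cnn1C1CCCC1)[c:1]1cc(OC)c(c(OC)[cH:4]1)OC`. The benzene ring reaches through C1 to the carbonyl carbon C7, C7 holds O8 and N3, and N3 holds H3 and C6, a carbon of the pyrazole ring. The cyclopentyl ring sits on the pyrazole nitrogen bonded to C6. The part that moves is C7-N3. No bond forms or breaks: this is a rotation about the carbon-nitrogen bond of an N-aryl amide. Look at what stands on that bond: at the C7 end you find O8 and the benzene ring, and at the N3 end you find H3 and the pyrazole ring. The neural network potential OrbMol v2 provided coordinates and energies. Now, what does the drawing leave open? It does not tell you which group faces O8, how the nitrogen behaves on the way up, whether the rings stay put, or what the turn costs. Take these in order.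

Which group faces O8? H3 and C6 trade places: H3 is on the side of O8 in the starting form, C6 in the final form. How far does the hydrogen swing? The dihedral angle O8-C7-N3-H3 is about 5° in the starting form, 66° at the top of the barrier and about 175° in the final form. And the pyrazole carbon? The torsion angle O8-C7-N3-C6 is about -175° in the starting form, -60° at the top of the barrier and about -5° in the final form. What does the halfway shape look like? At the top of the barrier both groups on N3 lean toward O8, one on each face of the carbonyl plane. Does the turning bond feel the motion? At the top of the barrier C7-N3 reads 1.46 Å; it is 1.38 Å in the starting form and 1.37 Å in the final form. Does N3 stay flat? The total of the bond angles around N3 is 360° in the starting form, about 335° at the top of the barrier and 360° in the final form. What about the bond on the far side of C7? C7-C1 comes to 1.48 Å at the top of the barrier, against 1.50 Å in the starting form and 1.50 Å in the final form. Do the rings sit still? The group joined through C1-C7 turns as well. The departure from flat about C1-C7 reads about 0° at the top of the barrier, against about 30° in the starting form and about 25° in the final form. And the pyrazole ring? The tilt about N3-C6, counted from flat, goes from about 60° in the starting form to about 85° at the top of the barrier and to about 70° in the final form.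

Now turn to the energies. The potential stands in for ωB97M-V in def2-TZVPD. Here is the scale you read them on. The zero is the starting minimum, with gas-phase electronic energy. What does the turn cost? It takes a climb of 16.5 kcal/mol to the saddle point. The barrier belongs to a single initial conformer. Where does the path finish? The step ends 2.9 kcal/mol above its start. The final form faces a barrier of 13.6 kcal/mol for the way back. Is this the only path over, or is there another with the nitrogen folded the opposite way? Just one of the two ways over the top was computed.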